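Exam question: follow the step `C[N+:10](=[CH2:9])[CH-:6]/[CH:4]=[C:1](/c1cccnc1)[CH3:5]>>C[N:10]([CH3:9])/[CH:6]=[CH:4]\[C:1](c1cccnc1)=[CH2:5]` along its path from the reactant end to the product end, and give its barrier, the place of its transition state and its reaction energy.

In the reactant, N10 carries a methyl group and a formal positive charge. It is joined by a double bond to the methylene carbon C9 and by a single bond to C6, which carries the formal negative charge. C6 and C4 each hold one hydrogen, and C4 is joined by a double bond to C1. C1 bears a pyridine ring and the methyl carbon C5, and H5 is one of the three hydrogens on C5. The product `[CH2:5]=[C:1](/[CH:4]=[CH:6]\[N:10](C)[CH3:9])c1cccnc1` has no formal charges: N10 carries two methyl groups, one of them built on C9, and C5 is a methylene end on C1. The pyridine ring is drawn alike on both sides.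

As drawn, one bond forms, H5-C9, and one breaks, H5-C5. The drawing also rewrites the chain between these two carbons: N10-C9 drops to a single bond, C4-C6 rises to a double bond, C1-C4 drops to a single bond and C1-C5 rises to a double bond. C9 goes from two hydrogens to three, and C5 from three to two. The step drawn here, read from left to right, is a [1,6] shift of hydrogen from a methyl group, cis to the dipole on the far carbon of the vinyl group, to the methylene end of a vinyl azomethine ylide, giving an N-methyl-1-aminodiene.

The chain C5, C1, C4, C6, N10, C9 links the two carbons that exchange H5. From here on the answer needs energies and bond orders. What follows is electronic energy at B3LYP-D3(BJ)/def2-SVP in the gas phase, with each barrier counted from the minimum at the reactant end of the path, wherever nothing else is named. Further, by bond order is meant the Wiberg bond order in the IAO basis.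

The atoms to look at are H5, C5 and C9: 25% of the way along the stretch of the path in which the bonds change, the electronic energy at B3LYP-D3(BJ)/def2-SVP in the gas phase lies 2.2 kcal/mol above the minimum at the reactant end of the path; H5-C9 measures 1.69 Å (bond order 0.19), H5-C5 measures 1.17 Å (0.74).

Where does the transition state lie? The transition state lies at 40% of the stretch of the path in which the bonds change.

How high is the barrier? The calculation puts the step at a 3.2 kcal/mol barrier above the minimum at the reactant end of the path, in electronic energy at B3LYP-D3(BJ)/def2-SVP in the gas phase. Beside it stands a 5.1 kcal/mol barrier above the minimum at the reactant end of the path, in electronic energy at ωB97M-V/def2-TZVP//B3LYP-D3(BJ)/def2-SVP in the gas phase.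

How far has the change in bond order gone at the transition state? The two forming and breaking bonds have made 34% of their change in bond order at the transition state, on average: by that measure (under 40% early, over 60% late) it is early; where it lies on the way, in per cent of the stretch, is another measure. The path runs in one stage.

Back at H5 and its two carbons, 95% of the way along the stretch of the path in which the bonds change, the electronic energy at B3LYP-D3(BJ)/def2-SVP in the gas phase lies 14.8 kcal/mol below the minimum at the reactant end of the path; H5-C9 measures 1.11 Å (bond order 0.88), H5-C5 measures 1.94 Å (0.06). From the point at 95% of that stretch the energy has 5.4 kcal/mol yet to fall to the minimum at the product end of the path. The step carries a -20.2 kcal/mol reaction energy between the minima at the two ends of the path, in electronic energy at B3LYP-D3(BJ)/def2-SVP in the gas phase.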